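The reactant is a five-membered ring made of one oxygen and four carbons; around it sit a methyl group, an amino group, a hydroxyl group and a ring carbonyl, and one carbon-carbon double bond lies inside the ring. The labelled reaction is `C[CH:6]1O[C:5](N)=[C:4](O)[C:7]1=[O:1]>>C[CH:6]1O[C:5]1(N)[C:4](O)=[C:7]=[O:1]`. In the product an epoxide ring carries the methyl and amino groups, and a hydroxyl-bearing ketene chain hangs from it. C6-C5 forms and C6-C7 breaks.

Atom by atom, the IAO charge, at B3LYP-D3(BJ)/def2-SVP, in e at the reactant end of the path, then at the transition state, then at the product end: C6 0.06, -0.04, 0.06; C7 0.28, 0.34, 0.37; C4 0.01, -0.05, -0.01; C5 0.32, 0.36, 0.28; O1 -0.49, -0.33, -0.27.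

O1 is the oxygen of the ring carbonyl in the reactant and the terminal oxygen of the ketene in the product, bonded to C7 alone. In the calculation, the largest shift toward positive charge among the labelled atoms on the way to the transition state is O1's: 0.16 e. O1 sits next to the C6-C7 bond, being attached to one of its ends, C7.

Bond by bond, the Wiberg order (IAO basis, at B3LYP-D3(BJ)/def2-SVP) at the reactant end of the path, the transition state, the product end: C6-C5 0.00, 0.49, 0.95; C6-C7 0.93, 0.22, 0.00; C4-C7 1.17, 1.51, 1.62; C7-O1 1.67, 1.92, 2.05; C5-C4 1.40, 1.04, 0.97.

C6 is the methyl-bearing ring carbon beside the ring oxygen; C7 is the carbonyl carbon, and C5 is the amino-bearing carbon on the other side of the ring oxygen. The migration of C6 from C7 to C5 is read through these two bonds: of the bonds that form or break, C6-C7, which breaks, has come furthest at the transition state, 76% of its change in bond order, and C6-C5, which forms, least, 52%.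

The synchronicity at the transition state is 0.81: it is counted only over the bonds that form or break (C6-C5 and C6-C7), not over those that only change their order, and 1 would mean that all of them have gone through the same share of their change in bond order.

For this contraction of the oxygen-containing ring to an epoxide, the computed path shows a barrier in electronic energy above the minimum at the reactant end of the path at ωB97M-V/def2-TZVP//B3LYP-D3(BJ)/def2-SVP in the gas phase that comes to 80.3 kcal/mol.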